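`CC(C)C[C@@:2]1(C)[CH:1]=[CH:5][CH2:3][S:4]1(=O)=O>>CC(C)C/[C:2](C)=[CH:1]/[CH:5]=[CH2:3].O=[S:4]=O`

`C[C@@:2]1(C2CC2)[CH:1]=[CH:5][CH2:3][S:4]1(=O)=O>>C/[C:2](C1CC1)=[CH:1]\[CH:5]=[CH2:3].O=[S:4]=O`

The pair shown is made of two reactions of a single class: from left to right as drawn, a cheletropic loss of sulfur dioxide from a 3-sulfolene to a diene each time.

The isobutyl member and the cyclopropyl member each have one molecule on the left-hand side: a five-membered ring of four carbon atoms and one sulfur atom, and the sulfur atom carries two oxygen atoms. Around this ring the atoms run S4, C2, C1, C5, C3 and back to S4, with a double bond between C1 and C5. The right-hand side of each reaction has two molecules: sulfur dioxide, made of S4 and its two oxygen atoms, and an open-chain diene, with its four chain atoms in the order C2, C1, C5, C3. Two bonds break, C2-S4 and C3-S4, and the ring is gone. C2-C1 rises to a double bond, C5-C3 rises to a double bond, and C1-C5 drops to a single bond. The one group that is changed is an isobutyl group in the isobutyl member and a cyclopropyl group in the cyclopropyl member. On the left-hand side this group sits on C2, an atom whose bonds change, directly bonded to S4 and C1. The isobutyl group joins C2 through its methylene carbon, the cyclopropyl group through a ring carbon. On the right-hand side the group sits on C2 at one end of the diene, with C3 at the other end.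

The structures of reactants and products were optimised once, at B3LYP-D3(BJ)/def2-SVP, and their harmonic frequencies come from that level too; for both members the reaction energy is taken between the separate, relaxed molecules of the two sides, right-hand side less left-hand side; the four reaction energies are computed at B3LYP-D3(BJ)/def2-SVP for the gas phase; a difference of 1.0 kcal/mol or less is too close to call; above that, the lower reaction energy is the more negative or less positive one; the conditions behind a free energy are an ideal gas at 1 atm for each molecule, and 298.15 K; both reactions split one molecule into two; the entropy gained with the new free motion enters only the free energy, with a minus sign.

For the reaction energy in electronic energy the calculation returns 9.6 kcal/mol for the isobutyl member and 8.2 kcal/mol for the cyclopropyl member; the two differ by 1.4 kcal/mol, with the cyclopropyl member the lower.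

The reaction energies in free energy are -8.9 kcal/mol (the isobutyl member) and -9.1 kcal/mol (the cyclopropyl member); the two differ by 0.2 kcal/mol: too close to call.

The difference, the cyclopropyl member's reaction energy less the isobutyl member's, is what a formal exchange would cost or give: the cyclopropyl member's reaction forwards together with the isobutyl member's backwards.

The isobutyl member's reaction energy shifts by -18.5 kcal/mol between electronic energy and free energy; the cyclopropyl member's shifts by -17.3 kcal/mol; the difference between the two changes by 1.2 kcal/mol, from -1.4 kcal/mol to -0.2 kcal/mol.

For 365 pairs from 285 reactions of the class, signs aside, the median is 16.4 kcal/mol for a reaction energy's shift and 0.4 kcal/mol for a difference's change, and 0.8 kcal/mol bounds the change in eight pairs out of ten; 269 pairs can be ranked in electronic energy, and in free energy the ranking is unchanged in 248, reversed in none and lost, as too close, in 21; this pair is part of that count.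

In the case of one more pair from this class, take the difference as it stands in electronic energy and use that value in free energy: eight pairs out of ten stay within 0.8 kcal/mol; the ranking is kept in 248 of 269 ranked pairs; one reaction energy alone shifts by 16.4 kcal/mol in the median, at least double the 0.4 kcal/mol of a difference; what is measured is the change of the kind of energy, not the error of the harmonic treatment.

Held against that rule, this pair's difference changes by 1.2 kcal/mol, outside the rule's 0.8 kcal/mol; in electronic energy the lower reaction energy belongs to the cyclopropyl member; in free energy the call is too close.

How often such an estimate holds was counted on some computed cases of the class; for further cases it may hold less often.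

B3LYP-D3(BJ)/def2-SVP puts the electronic reaction energies too low: on the same geometries ωB97M-V/def2-TZVP gives +15.9 kcal/mol for the isobutyl member and +16.2 kcal/mol for the cyclopropyl member. By those values the two reaction energies are too close to rank. In free energy, by the same corrections as above, they become -2.6 kcal/mol for the isobutyl member and -1.1 kcal/mol for the cyclopropyl member, so there the isobutyl member has the lower reaction energy.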